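Which bonds change, and between which atoms, in `COC(=O)[c:6]1[n:9][n:4][n:5](C(C)C)[n:7]1>>COC(=O)[C:6]#[N+:7][N-:5]C(C)C.[N:9]#[N:4]`, and what barrier does the calculation give for that change? As drawn, from left to right, this step is a loss of dinitrogen from a 2-substituted tetrazole to a nitrile imine.

C6-N9 and N5-N4 have to break, and the bonds to be made lie between atoms already joined in the reactant: C6-N7 and N4-N9 are each drawn as triple bonds on the product side. The reactant is a five-membered ring of one carbon, C6, and four nitrogens, running C6, N9, N4, N5, N7 and back to C6, with no formal charges as drawn. C6 carries a methyl ester group, attached through its carbonyl carbon, and N5 carries an isopropyl group, attached through the carbon that bears the two methyl groups. N9 and N4 depart as one molecule, in which each nitrogen is bonded to the other alone. The other product is an open chain in which N7 stands between C6 and N5 and bears a formal positive charge, while N5 bears a formal negative charge; N7-N5 is drawn as a single bond.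

The barriers told here are electronic energies, all at B3LYP-D3(BJ)/def2-SVP; a barrier is counted from the reactant at its lowest located minimum; a solvent model enters by single points alone, on the geometries optimised in the gas phase. This step has a barrier of 41.5 kcal/mol in the gas phase and one of 45.9 kcal/mol in a conductor-like polarizable continuum model of acetonitrile; that makes a shift of +4.4 kcal/mol. In the class as counted, 274 steps, the shift of the barrier has +3.0 kcal/mol as its median and +1.0 kcal/mol to +3.6 kcal/mol as the span of eight in ten; this step is one of the counted; it lies above that span. With a further step of the class in view, the barrier in the conductor-like model of acetonitrile is estimated as the one in the gas phase plus 3.0 kcal/mol, the margin being 2.0 kcal/mol, the span's greatest distance from the median; the margin is on the shift alone, not on how true the continuum model is; with 2.0 kcal/mol of margin on 3.0 kcal/mol, eight cases of ten share the sign of the shift, while its size runs from +1.0 kcal/mol to +3.6 kcal/mol. With this step's own numbers the rule reads 41.5 kcal/mol plus 3.0 kcal/mol, or 44.5 kcal/mol; in the conductor-like model of acetonitrile the calculation finds 45.9 kcal/mol, so that 1.4 kcal/mol lies between the two, inside the margin; had nothing been added, 4.4 kcal/mol would lie between the two; the margin goes by the span's longer side, so a step past the end that lies nearer the median may still be inside it.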